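What sits on or next to the reacting atoms in `COC(OC)/[CH:8]=[CH:1]/[CH2:4][O:5][C:3](C)=[CH2:9]>>COC(OC)[C@H:8]([CH2:9][C:3](C)=[O:5])[CH:1]=[CH2:4]`? As drawn, from left to right, this step is a Claisen-type [3,3]-sigmatropic rearrangement of an allyl vinyl or allyl aryl ether, sulfide or amine.

In the reactant, C8 and C1 are joined by a trans double bond. C8 bears one hydrogen and a dimethoxymethyl group, a carbon that carries two methoxy groups and a hydrogen. C1 bears one hydrogen and is bonded to the methylene carbon C4. C4 holds O5, the ether oxygen, and O5 links C4 to C3. C3 carries a methyl group and is joined by a double bond to C9, a terminal methylene carbon.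

Which bonds change along this chain of six atoms, C8, C1, C4, O5, C3 and C9? C9-C8 forms, a new carbon-carbon bond between the two ends of the chain. O5-C4 breaks in the same step. C3-O5 rises to a double bond, and C4-C1 rises to a double bond. C9-C3 drops to a single bond, and C1-C8 drops to a single bond.

What shape do the reacting atoms take at the saddle point? There they form a ring of six atoms, in a boat.

What is new in the product? C3 is now a ketone carbon, with O5 as its carbonyl oxygen. C4 is the terminal methylene carbon of a vinyl group on C8. C8 now bears C9 as well and has become a stereocentre, drawn with one configuration.

The geometries come from B3LYP-D3(BJ)/def2-SVP; the barriers, electronic energies in the gas phase, count from the reactant at its lowest located minimum. 36.3 kcal/mol at M06-2X/def2-TZVP, 34.9 kcal/mol at ωB97M-V/def2-TZVP: this step's barrier moves by -1.4 kcal/mol between the two. That move has a median of -1.1 kcal/mol in its class (2,091 steps computed alike) and runs from -1.6 kcal/mol to -0.2 kcal/mol in eight of ten: this step lies inside that span. The barrier at M06-2X/def2-TZVP with the class's median added came within 0.9 kcal/mol of the barrier at ωB97M-V/def2-TZVP in eight of ten or more of these steps: allow for as much on a next step of the class. On this step itself 36.3 kcal/mol with the median added gives 35.2 kcal/mol, 0.3 kcal/mol from the 34.9 kcal/mol at ωB97M-V/def2-TZVP: within that allowance.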